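Which bonds have to be made and broken in `Cl/[CH:7]=[CH:5]/[CH:8]=[CH2:4].C1CC1[CH:2]=[O:1]>>Cl[C@H:7]1[CH:5]=[CH:8][CH2:4][O:1][C@H:2]1C1CC1`?

The step drawn here, read from left to right, is a hetero-Diels-Alder reaction of a diene with a heterodienophile.

Two bonds form, C7-C2 and C4-O1. Each one joins an end of the four-carbon chain to an atom of the carbonyl group. No pair of atoms bonded on the left comes apart on the right; the remaining changes are changes between double and single bonds.

What are the molecules on the two sides? On the left stand two: `[CH2:4]=[CH:8]/[CH:5]=[CH:7]/Cl`, a chlorine-bearing diene with the chain C7, C5, C8, C4, and `[O:1]=[CH:2]C1CC1`, an aldehyde with C2 as its carbonyl carbon and O1 as its oxygen. On the right stands one molecule, `Cl[C@H:7]1[CH:5]=[CH:8][CH2:4][O:1][C@H:2]1C1CC1`, with a six-membered ring of five carbons and one oxygen, running C7, C5, C8, C4, O1, C2.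

What becomes of the double bonds drawn on the left? C7-C5 drops to a single bond. C8-C4 drops to a single bond. C2-O1 drops to a single bond, and O1 ends up as a ring ether oxygen. C5-C8 rises to a double bond, the one double bond of the new ring.

What sits at the reacting atoms? The chlorine stands on C7, drawn trans across the double bond of the diene, and the cyclopropyl group stands on C2. C4 is the unsubstituted methylene end. On the right, C7 and C2 are neighbouring ring atoms and both are drawn as stereocentres.

Energies, geometries and harmonic frequencies alike come from B3LYP-D3(BJ)/def2-SVP, gas phase; throughout this class two molecules become one; a reaction energy here is the product side's energy less the reactant side's, taken between the separate, relaxed molecules of the two sides. This step has an electronic reaction energy of -23.1 kcal/mol; with zero-point energy it stands at -18.0 kcal/mol: a correction of +5.1 kcal/mol. Every vibration keeps some energy even at absolute zero, its zero-point energy; two molecules end as one, so free motion has turned into further vibrations, and the product side holds more zero-point energy. Whatever the class, over 22,029 computed steps in which two molecules become one, the largest with 28 non-hydrogen atoms, the corrections have their median at +4.5 kcal/mol; +3.4 kcal/mol to +5.6 kcal/mol holds four in five; where no class is known, add 4.5 kcal/mol to the electronic reaction energy and keep a margin of 1.1 kcal/mol. That count is mostly of cycloadditions, though, and a whole class of any kind can lie outside its margin. The 648 steps counted for this class have their median correction at +5.0 kcal/mol, and four in five of the corrections lie between +3.4 kcal/mol and +5.7 kcal/mol; this step's own correction lies inside that range. On a further step of the class the estimate of the reaction energy with zero-point energy is its electronic reaction energy plus 5.0 kcal/mol, give or take 1.6 kcal/mol, that range's farthest reach from its median; both margins are on the correction between the two kinds of energy, neither on the level's own error. On this step, by the count of molecules alone, -23.1 kcal/mol plus 4.5 kcal/mol gives -18.6 kcal/mol, 0.6 kcal/mol from the computed -18.0 kcal/mol: inside the count's margin of 1.1 kcal/mol. The class's rule yields -23.1 kcal/mol plus 5.0 kcal/mol, that is -18.1 kcal/mol, and leaves 0.1 kcal/mol to the computed -18.0 kcal/mol: inside the class's margin of 1.6 kcal/mol; the nearer estimate is the class's.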